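`CC(=O)/[CH:8]=[N+:6](/C)[O-:3].NC(=O)[CH:4]=[CH2:1]`

The ring of atoms in which the bonds change has five members at the saddle point of this reaction, C8, N6, O3, C4 and C1: `CC(=O)/[CH:8]=[N+:6](/C)[O-:3].NC(=O)[CH:4]=[CH2:1]>>CC(=O)[C@H:8]1[N:6](C)[O:3][C@H:4](C(N)=O)[CH2:1]1`. As drawn, from left to right, this step is a 1,3-dipolar cycloaddition of a nitrone to an alkene. The nitrone contributes three of these atoms. C8 bears one hydrogen and an acetyl group and is doubly bonded to N6; N6 carries a methyl group and the formal positive charge; O3, bonded to N6 alone, carries the formal negative charge. The alkene, acrylamide, contributes the other two: C4 bears one hydrogen and the carbamoyl group, and C1 is a methylene end, doubly bonded to C4. Two bonds form, C8-C1 and O3-C4. C8-N6 drops to a single bond, and C1-C4 drops to a single bond. The transition state is the endo one, with the carbamoyl group as the reference group. The product is an isoxazolidine, a saturated ring of five atoms with no formal charges, in which C8 and C4 are drawn as stereocentres. In this class two molecules meet at the saddle point; level, geometries and harmonic frequencies: B3LYP-D3(BJ)/def2-SVP, gas phase; both barriers count from the separated molecules. To the electronic barrier is added the change in zero-point energy, the energy that a molecule's vibrations keep even at absolute zero. In electronic energy the barrier is 3.0 kcal/mol, with zero-point energy 4.5 kcal/mol: this step's correction comes to +1.5 kcal/mol. 319 steps of the class are counted: their median correction is +1.6 kcal/mol, and four of five run from +1.2 kcal/mol to +1.9 kcal/mol; this step's correction lies inside that range. To estimate a further step of this class, add 1.6 kcal/mol to its electronic barrier and expect to be within 0.4 kcal/mol, as for at least four in five counted steps. On this step the rule predicts 4.6 kcal/mol, the calculation finds 4.5 kcal/mol, 0.1 kcal/mol away, inside the margin.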